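In `C[C-:2]=[N+:9]=[C:5](C)C.[H]/N=[CH:1]/C>>[H]/N=[C:1](/C)[C:5](C)(C)/[N:9]=[CH:2]/C`, the bonds to be made are C5-C1 and C2-H1, and the bond to be broken is C1-H1. A carbon-carbon bond forms, a carbon-hydrogen bond forms, a carbon-hydrogen bond breaks and a carbon-nitrogen double bond becomes a single bond: this step and the other members of its class, steps that start from two molecules, taken from a public data set and computed anew, share this pattern of bonds. The sorting looks at the changing bonds and at which of them share an atom, at nothing beyond in the molecules; the members hold up to 9 non-hydrogen atoms.

One molecule is a chain of three atoms, C2, N9 and C5, joined by two double bonds as drawn, with a formal negative charge on C2 and a formal positive charge on N9. C2 bears one methyl group and no hydrogen, and C5 bears two methyl groups. The other molecule is an imine: C1 is double-bonded to a nitrogen that carries one hydrogen, and C1 also bears a methyl group and H1. Between these two molecules, C5 bonds to the imine carbon C1, and H1 leaves C1 for C2, the carbon with the formal negative charge. C5-N9 drops to a single bond. The product is a single open chain with no formal charges, in which C5 holds its two methyl groups, C1 and N9, C1 holds C5 in place of H1, and C2 holds the former H1 beside its methyl group.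

Both barriers are electronic energies in the gas phase, counted from the separated molecules, on geometries from B3LYP-D3(BJ)/def2-SVP. From B3LYP-D3(BJ)/def2-SVP to ωB97M-V/def2-TZVP this step's barrier goes from 18.6 kcal/mol to 22.7 kcal/mol: by +4.1 kcal/mol. The class's own record, 54 steps computed alike: a median move of +3.3 kcal/mol, eight of ten from +0.2 kcal/mol to +5.4 kcal/mol: this step lies inside that span. The barrier at ωB97M-V/def2-TZVP of a next step computed alike is estimated by its barrier at B3LYP-D3(BJ)/def2-SVP with the class's median added, give or take 3.1 kcal/mol: the sum lay that near in eight of ten or more of the steps counted. Left as it stands, this step's 18.6 kcal/mol at B3LYP-D3(BJ)/def2-SVP lies 4.1 kcal/mol from its barrier at ωB97M-V/def2-TZVP; once the median is added the distance is 0.8 kcal/mol (the sum: 21.9 kcal/mol): within the allowance. This step is itself among the 54 steps counted.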